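Start with me at the reactant end of the path, where every bond of the bicycle is still in place. Here is the whole step as drawn: `COc1cccc([C:9]2=[C:7](C#N)[C@H:2]3O[C@@H:4]2[CH:6]=[CH:1]3)c1>>COc1cccc([C:9]#[C:7]C#N)c1.o1[cH:2][cH:1][cH:6][cH:4]1`.

Read the left side slowly. You see a ring of six carbons, spanned by one oxygen bridge. Now add the labels. C2 and C4 are the bridgehead carbons, and the oxygen is bonded to both of them. C2 also carries C7 and C1, and C4 also carries C9 and C6. C7 bears the cyano group, C9 bears a phenyl ring with a methoxy group on it, and these two carbons share a double bond. C1 and C6 share the other double bond of the ring.

Now turn to the right side. You find two molecules. One is a chain in which C9 and C7 are joined by a triple bond, with the aryl ring and the cyano group still in their places. The other is a five-membered ring that holds the oxygen together with C2, C1, C6 and C4.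

Compare the two sides and you can list the changes yourself. Two bonds break: C2-C7 and C4-C9. In the drawn furan, C2-C1 and C6-C4 rise to double bonds and C1-C6 drops to a single bond, while C9-C7 goes from double to triple.

The step drawn here, read from left to right, is a retro-Diels-Alder loss of an alkyne from a 7-oxanorbornadiene to a furan.

You need two conventions for the walk along the path. Energies are given in electronic energy at B3LYP-D3(BJ)/def2-SVP in the gas phase, unless something else is named, and a barrier is counted from the minimum at the reactant end of the path. The bond orders are of Wiberg's kind, in the IAO basis.

How long are C2-C7 and C4-C9 partway up the climb? 27% into the stretch of the path in which the bonds change, the electronic energy at B3LYP-D3(BJ)/def2-SVP in the gas phase stands at 26.5 kcal/mol above the minimum at the reactant end of the path; C2-C7 is 2.05 Å long (bond order 0.57), C4-C9 is 1.81 Å long (0.73).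

Where does the transition state lie? The transition state comes at 46% of the stretch of the path in which the bonds change.

And how high is that saddle? The calculation arrives at a barrier of 33.0 kcal/mol in electronic energy above the minimum at the reactant end of the path at B3LYP-D3(BJ)/def2-SVP in the gas phase. Beside it stands a barrier of 39.8 kcal/mol in electronic energy above the minimum at the reactant end of the path at ωB97M-V/def2-TZVP//B3LYP-D3(BJ)/def2-SVP in the gas phase.

How far have the bond changes come at the saddle? Judged by how far the bond changes have come, the transition state is late. The path has a single stage.

Once you are over the saddle, how long are C2-C7 and C4-C9? 98% into the stretch of the path in which the bonds change, the electronic energy at B3LYP-D3(BJ)/def2-SVP in the gas phase stands at 21.1 kcal/mol above the minimum at the reactant end of the path; C2-C7 is 2.76 Å long (bond order 0.04), C4-C9 is 2.64 Å long (0.06). The point at 98% of that stretch is not the path's end: its energy stands 12.8 kcal/mol above the minimum at the product end of the path. The whole step carries a reaction energy of 8.3 kcal/mol in electronic energy between the minima at the two ends of the path at B3LYP-D3(BJ)/def2-SVP in the gas phase.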